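`CC(C)O[C@H:2]1[CH:3]=[CH:9][CH2:8]1>>CC(C)O/[CH:2]=[CH:3]/[CH:9]=[CH2:8]`

`c1ccc(C[C@H:2]2[CH:3]=[CH:9][CH2:8]2)cc1>>c1ccc(C/[CH:2]=[CH:3]/[CH:9]=[CH2:8])cc1`

The two reactions drawn here belong to one class: read from left to right, each is an electrocyclic ring opening of a cyclobutene.

The single change between the two structures is the group on C2: an isopropoxy group in the isopropoxy member and a benzyl group in the benzyl member. Each reactant is built on a four-membered carbon ring of C2, C3, C9 and C8, with a double bond between C3 and C9. C8 is a methylene carbon, and C2 carries one hydrogen besides its group. In the isopropoxy member, an oxygen atom links C2 to the isopropyl fragment; in the benzyl member, a methylene carbon links C2 to a phenyl ring. In both reactions C2-C8 breaks and the ring opens, and no new bond forms. C2-C3 rises to a double bond, C9-C8 rises to a double bond, and C3-C9 drops to a single bond. The changed group is attached directly to C2, an atom that loses a bond. The products are open-chain conjugated dienes with the carbon chain C2, C3, C9, C8, a terminal methylene at C8 and the changed group on C2, with the C2-C3 double bond drawn trans.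

A barrier means, for both members, the height above the reactant at its lowest located minimum; which barrier is the lower is said only for gaps over 1.0 kcal/mol; both kinds of energy are computed on one set of geometries, optimised at B3LYP-D3(BJ)/def2-SVP, with the harmonic frequencies from there; the numbers compared are barriers at B3LYP-D3(BJ)/def2-SVP in the gas phase; the free energies are for 298.15 K, each molecule taken as an ideal gas at 1 atm.

The isopropoxy member's barrier stands at 23.1 kcal/mol and the benzyl member's at 33.4 kcal/mol in electronic energy: the two lie 10.3 kcal/mol apart, and the isopropoxy member has the lower barrier.

In free energy the barrier is 21.8 kcal/mol for the isopropoxy member and 31.1 kcal/mol for the benzyl member: the isopropoxy member has the lower barrier, by 9.3 kcal/mol.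

The change from electronic energy to free energy moves the isopropoxy member's barrier by -1.3 kcal/mol and the benzyl member's by -2.3 kcal/mol; the gap, the benzyl member's barrier less the isopropoxy member's, goes from +10.3 kcal/mol to +9.3 kcal/mol: a move of 1.0 kcal/mol.

For the 177 pairs counted in this class, which 120 reactions make up, 1.7 kcal/mol is the median size of a barrier's move and 0.4 kcal/mol that of a gap's; eight of ten gaps move by 0.7 kcal/mol or less; 110 of the pairs have a gap that is called in electronic energy: in free energy the order is kept in 100 of these, turned round in none and too close to call in 10; this pair is one of those counted.

With a further pair of the class in view, the estimate of the gap in free energy is the gap in electronic energy, to within 0.7 kcal/mol in eight cases of ten; the barriers themselves move at least twice as far: 1.7 kcal/mol in the median against 0.4 kcal/mol; these numbers are on the change of the kind of energy alone, not on how true the harmonic treatment is.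

For this pair the gap's move is 1.0 kcal/mol: beyond the 0.7 kcal/mol that covers eight cases of ten; and the order stands: the lower barrier is the isopropoxy member's in electronic energy and in free energy.

How often such an estimate holds was counted on some computed cases of the class; for further cases it may hold less often.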